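Four bonds are in play in `O=[C:3]1[CH:7]=[C:1](C(F)(F)F)[C@H:2]1Br>>O=[C:3]=[CH:7]/[C:1](C(F)(F)F)=[CH:2]\Br`: C3-C2 breaks, C3-C7 rises to a double bond, C1-C2 rises to a double bond, and C7-C1 drops to a single bond. That is the whole list, and no new bond forms between atoms that were apart. I read the left side as a four-membered ring ketone whose ring atoms are C3, C7, C1 and C2. C3 is the ketone carbon. C7 carries one hydrogen and is double-bonded to C1, and C1 carries the trifluoromethyl group. C2 carries the bromine and one hydrogen, is joined by single bonds to C1 and C3, and is the stereocentre of the drawing. The bond that goes is the ring bond between the ketone carbon and the carbon with the bromine. With C3-C2 broken there is no ring left, and the atoms are connected as an open chain, in the order C2, C1, C7, C3, with the oxygen at the end. C3 then has double bonds to C7 and to its oxygen. That arrangement is a ketene. C1 and C2 are joined by a double bond at the other end of the chain, with the bromine still on C2 and the trifluoromethyl group still on C1. C2 is a stereocentre no longer: as drawn it is a doubly bonded carbon with the bromine and a hydrogen. The bonds to hydrogen, oxygen, bromine and the trifluoromethyl group stay where they are on the drawing. These carbons share the same number of electron pairs on both sides of the arrow, so nothing leaves and nothing comes in: the pairs change places around the ring. For anyone planning to make the ketene this way, the plain question is the price of opening the ring. How high is the barrier to pulling C3 and C2 apart?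

No structure was relaxed in a solvent: each number there rests on single points at the gas-phase geometries and is set against the gas phase; energies are electronic, at B3LYP-D3(BJ)/def2-SVP, the barrier counted from the minimum at the reactant end of the path; 0.5 kcal/mol or less counts as about the same. The calculation finds a barrier of 30.9 kcal/mol in the gas phase for this ring opening. In acetonitrile the conductor-like model raises the barrier by 1.8 kcal/mol and SMD raises it by 2.4 kcal/mol. The bromine on C2 and the trifluoromethyl group on C1 stand on neighbouring carbons of the ring as drawn. In toluene the conductor-like model raises the barrier by 1.0 kcal/mol and SMD raises it by 1.6 kcal/mol. In the conductor-like model the barrier comes out 0.8 kcal/mol higher in acetonitrile than in toluene. The oxygen on C3 stays on that carbon from one side of the reaction to the other. By charge is meant the IAO charge. The labelled atoms are the ring carbons as drawn, C3, C7, C1 and C2, and the bonds that change at them are C3-C2, C3-C7, C1-C2 and C7-C1. At the transition state the labelled atoms bear 0.25 e more charge, signs aside, than at the reactant end of the path. Of every 100 steps computed alike whose labelled atoms bear over 0.10 e more charge, signs aside, at the transition state, acetonitrile in the conductor-like model lowers the barrier in 62, leaves it about the same in 21 and raises it in 17: this step is one of the 17 with the higher barrier; in SMD acetonitrile raises this step's barrier.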